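The question is which bonds change in the step `CC(=O)[N-:1][N+:5](C)=[CH2:2].O=[N+]([O-])[CH:4]=[CH2:3]>>CC(=O)[N:1]1[N:5](C)[CH2:2][C@H:4]([N+](=O)[O-])[CH2:3]1` and what barrier that step has. Two bonds have to be made: C2-C4 forms and N1-C3 forms. None has to be broken outright: C2-N5 drops to a single bond and C4-C3 drops to a single bond. The step drawn here, read from left to right, is a 1,3-dipolar cycloaddition of an azomethine imine to an alkene. The azomethine imine `CC(=O)[N-:1][N+:5](C)=[CH2:2]` offers a chain of three atoms, N1, N5 and C2. N1 carries the formal negative charge and an acetyl group. N5, the middle atom, carries the formal positive charge and a methyl group, and its double bond runs to C2, a methylene end with two hydrogens. The alkene `O=[N+]([O-])[CH:4]=[CH2:3]` is nitroethene: C3 is a methylene end, and C4 bears one hydrogen and the nitro group. The new bonds tie the two ends of the chain to the two alkene carbons: the methylene end C2 to the nitro-bearing C4, and N1 to the methylene end C3. The product `CC(=O)[N:1]1[N:5](C)[CH2:2][C@H:4]([N+](=O)[O-])[CH2:3]1` holds a new five-membered ring of N1, N5, C2, C4 and C3. Neither ring nitrogen bears a formal charge now, and C4 is a stereocentre, drawn as one configuration, with the nitro group and one hydrogen on it. The nitrogen-nitrogen bond stays in place, and the acetyl, methyl and nitro groups stand on the same atoms as in the reactants. The saddle point of this step has the endo shape. Both barriers are electronic energies in the gas phase, counted from the complex of the two partners, on geometries from B3LYP-D3(BJ)/def2-SVP. The barriers here count from the complex to which the two molecules first bind: at B3LYP-D3(BJ)/def2-SVP it lies 6.1 kcal/mol below them, and from them the barrier would read -3.4 kcal/mol, a negative number. One caution: in a basis of this size each partner borrows the other's basis functions once the two are close, which lowers the complex and the transition state by a few kcal/mol against the separated molecules (basis-set superposition). At B3LYP-D3(BJ)/def2-SVP this step's barrier is 2.7 kcal/mol, at B3LYP-D3(BJ)/def2-TZVP 4.8 kcal/mol: a move by +2.1 kcal/mol. For that change the class's median is +2.3 kcal/mol over 133 steps computed alike; eight of ten lie between +1.6 kcal/mol and +2.9 kcal/mol; this step lies inside that span. The barrier at B3LYP-D3(BJ)/def2-SVP with the class's median added came within 0.7 kcal/mol of the barrier at B3LYP-D3(BJ)/def2-TZVP in eight of ten or more of these steps: allow for as much on a next step of the class. This step's own sum, 5.0 kcal/mol, misses its barrier at B3LYP-D3(BJ)/def2-TZVP by 0.2 kcal/mol: within the allowance; without the median added the miss is 2.1 kcal/mol; this step is one of the 133 steps counted.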